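`C=[C:2]([C:5](=O)O)[C:7](C)=[O:9]`

A: Two bonds carry this step. C5-O9 forms and C5-C2 breaks. The carboxyl carbon C5 leaves the alkene carbon C2 and ends up on the ketone oxygen O9.

B: Show me both ends.

A: The reactant is `C=[C:2]([C:5](=O)O)[C:7](C)=[O:9]` and the product is `C=[C:2]=[C:7](C)[O:9][C:5](=O)O`. In the reactant C2 holds a methylene end, the carboxyl group through C5 and the acetyl group through C7.

B: And the bonds between the two that you named?

A: C7-C2 rises to a double bond. C7-O9 drops to a single bond. C2 then stands in the middle of two cumulated double bonds, and O9 links C7 to C5.

B: So C5 passes from one end of the chain C2, C7, O9 to the other end. What ring does that make at the saddle point?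

A: The reacting atoms C2, C7, O9 and C5 form a ring of four atoms there.

B: How high is the barrier for such a shift, and where does the product lie against the reactant? Give me your convention before any energy.

A: Here energies are given in electronic energy at B3LYP-D3(BJ)/def2-SVP in the gas phase, unless something else is named, and a barrier is counted from the minimum at the reactant end of the path. For the carboxyl shift the calculation finds a barrier of 67.4 kcal/mol in electronic energy above the minimum at the reactant end of the path at B3LYP-D3(BJ)/def2-SVP in the gas phase. For the two ends of the path it yields a reaction energy in electronic energy between the minima at the two ends of the path at B3LYP-D3(BJ)/def2-SVP in the gas phase that comes to 22.8 kcal/mol.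

B: What does the dispersion term contribute to the barrier?

A: Single points with that term left out give a barrier of 66.4 kcal/mol in electronic energy above the minimum at the reactant end of the path at B3LYP/def2-SVP//B3LYP-D3(BJ)/def2-SVP in the gas phase. On the difference, at B3LYP-D3(BJ)/def2-SVP, in electronic energy, the D3(BJ) dispersion term moves the barrier, counted from the minimum at the reactant end of the path, by 0.9 kcal/mol, which counts as about the same. The ends of the path then show a reaction energy in electronic energy between the minima at the two ends of the path at B3LYP/def2-SVP//B3LYP-D3(BJ)/def2-SVP in the gas phase that comes to 21.4 kcal/mol.

B: And the remaining level, with its own basis set?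

A: Single points again, and they give a barrier of 68.8 kcal/mol in electronic energy above the minimum at the reactant end of the path at ωB97M-V/def2-TZVP//B3LYP-D3(BJ)/def2-SVP in the gas phase. For the product side they give a reaction energy in electronic energy between the minima at the two ends of the path at ωB97M-V/def2-TZVP//B3LYP-D3(BJ)/def2-SVP in the gas phase that comes to 22.8 kcal/mol.

B: And the shift in the barrier against the geometry's own level?

A: As computed, going from B3LYP-D3(BJ)/def2-SVP to ωB97M-V/def2-TZVP//B3LYP-D3(BJ)/def2-SVP, in electronic energy in the gas phase, raises the barrier, counted from the minimum at the reactant end of the path, by 1.5 kcal/mol.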